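The forecaster could see the structures and the bonds that change, and it could see no computed number. The reaction as drawn is `C1(N[CH:6][c:8]2ccc(Cl)cc2Cl)=NC(/C(=C/c2oc(CC)cc2)S1)=O.O(C([CH:9]=[CH2:5])=O)C>>c1(CC)oc(cc1)/C=C1\SC(N[C@H:6]([CH2:5][CH:9]C(=O)OC)[c:8]2c(cc(Cl)cc2)Cl)=NC1=O`. What happens here is an attack of a carbon radical on an alkene that carries an acceptor group. In the substrate C6 is bonded to a nitrogen and to C8 of the dichlorophenyl ring, and the drawing gives C6 an unpaired electron. C5 is the terminal methylene carbon of the methyl acrylate, and C9 bears the ester group. C6-C5 forms and C5-C9 becomes single. In the product C9 carries the unpaired electron.

The forecaster reasoned that the radical at C6 was considerably stabilised. It thought that C6 was benzylic and that the nitrogen lone pair could donate into the singly occupied orbital. The electron-poor thiazolone unit should weaken that donation, yet the radical should stay moderately nucleophilic. The forecaster expected a favourable polar match with the acrylate and some charge-transfer stabilisation at the transition state. Much of the stabilisation at C6 should be lost on addition, which would leave only a limited driving force. The ortho chlorine should cost some benzylic overlap. The weak contacts between the two partners would have to be partly given up. The forecaster concluded that the barrier would exceed that of a simple alkyl radical. It reasoned that the stabilised radical and the limited driving force would give a saddle point less early than for a reactive alkyl radical, and it pictured that saddle point as reactant-like.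

Now the energies. The scale is gas-phase electronic energy, from the two partners' complex. The source of both geometries and energies is OrbMol v2, which is a neural network potential. The addition of C6 to C5 has a barrier that comes to 14.4 kcal/mol. The blind forecast of 11.0 kcal/mol for the barrier lies 3.4 kcal/mol under the calculated value. The energy balance of the step is a reaction energy that comes to -5.6 kcal/mol between the path's two minima. A single conformer and arrangement of the partners was followed, and a lower one may exist.

The geometries come next, taken at reactant, saddle point and product. The bond between the alkene carbons shows C5-C9 measuring 1.33 Å at the path's reactant end, a C5-C9 distance of 1.37 Å in the transition state and a C5-C9 distance of 1.48 Å in the path's last minimum. The link between C6 and the ring has C6-C8 at 1.41 Å in the path's first minimum, a C6-C8 distance of 1.45 Å at the saddle point and a C6-C8 distance of 1.51 Å in the path's last minimum. The new bond has C6-C5 at 1.56 Å in the path's last minimum, and the saddle point shows C6-C5 of length 2.14 Å at the transition state. The guess of 2.26 Å for C6-C5 is 0.12 Å longer than the calculated value. The potential was trained to match ωB97M-V/def2-TZVPD. The drawing leaves out a hydrogen bond from a hydrogen on nitrogen of the substrate to a carbonyl oxygen of the methyl acrylate, present at the start.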